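`O=[C:1]=[CH:7]F.C[Si](C)(C)CC[CH:5]=[O:4]>>C[Si](C)(C)CC[C@H:5]1[C@H:7](F)[C:1](=O)[O:4]1`

`C[CH:7]=[C:1]=O.C[Si](C)(C)CC[CH:5]=[O:4]>>C[Si](C)(C)CC[C@@H:5]1[C@@H:7](C)[C:1](=O)[O:4]1`

The two reactions drawn here belong to one class: read from left to right, each is a [2+2] cycloaddition of a ketene with a carbonyl compound to a beta-lactone.

The single change between the two structures is the group on C7: a fluorine atom in the fluoro member, a methyl group in the methyl member. C7 is the terminal carbon of the ketene, and besides that group it carries one hydrogen; C1, its neighbour, is the central ketene carbon and holds the ketene oxygen. The partner is the same aldehyde in both members: C5 is its carbonyl carbon, O4 its carbonyl oxygen, and C5 bears a hydrogen and a two-carbon chain that ends in a trimethylsilyl group. In both reactions two bonds form, C7-C5 and C1-O4. C7-C1 drops to a single bond, and C5-O4 drops to a single bond; no bond breaks. The varied group stands directly on a reacting atom: C7 gains the new bond to C5. Each product is a beta-lactone, a ring of four atoms. That ring runs through O4, C1, C7 and C5, with the oxygen on C1 as the lactone carbonyl; the fluorine atom or the methyl group stays on C7, and the silyl chain stays on C5.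

Which barrier is the lower is said only for gaps over 1.0 kcal/mol; the zero of both barriers is the separated molecules; every barrier below is an electronic energy in the gas phase; each structure is the one optimised at B3LYP-D3(BJ)/def2-SVP, whatever the level of its energy. At B3LYP-D3(BJ)/def2-SVP the calculation gives 7.1 kcal/mol for the fluoro member and 18.2 kcal/mol for the methyl member: the two lie 11.1 kcal/mol apart, and the fluoro member has the lower barrier. At B3LYP-D3(BJ)/def2-TZVP, the fluoro member has a barrier of 8.4 kcal/mol and the methyl member one of 20.1 kcal/mol, a gap of 11.7 kcal/mol with the fluoro member as the lower. The barriers move by +1.3 kcal/mol for the fluoro member and by +1.9 kcal/mol for the methyl member between B3LYP-D3(BJ)/def2-SVP and B3LYP-D3(BJ)/def2-TZVP; the gap, the methyl member's barrier less the fluoro member's, goes from +11.1 kcal/mol to +11.7 kcal/mol: a move of 0.6 kcal/mol. Taking the counted pairs of the class together, 461 pairs of 357 reactions, by size, the median move is 2.8 kcal/mol for a barrier and 0.4 kcal/mol for a gap, and eight gaps of ten move by 0.8 kcal/mol or less; the order that is called at B3LYP-D3(BJ)/def2-SVP, in 338 pairs, stands at B3LYP-D3(BJ)/def2-TZVP in 323, is turned round in none and is too close to call in 15; this pair is among those counted. As for a further pair of this class, the gap at B3LYP-D3(BJ)/def2-SVP carries over to B3LYP-D3(BJ)/def2-TZVP as it is, within 0.8 kcal/mol in eight cases of ten; a barrier by itself moves by 2.8 kcal/mol in the median, at least twice as far as a gap (0.4 kcal/mol); these numbers leave aside how near either level comes to the truth. Here the gap moves by 0.6 kcal/mol, which is within the allowance of 0.8 kcal/mol; and the order stands: the lower barrier is the fluoro member's at B3LYP-D3(BJ)/def2-SVP and at B3LYP-D3(BJ)/def2-TZVP.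

How often such an estimate holds was counted on some computed cases of the class; for further cases it may hold less often.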